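Look first at what hangs on the atoms that have to react. The step as drawn: `c1ccc([N+:2](=[CH2:8])[O-:9])cc1.CC(=O)N[CH:5]=[CH2:4]>>CC(=O)N[C@@H:5]1[CH2:8][N:2](c2ccccc2)[O:9][CH2:4]1`. On the left partner a phenyl ring sits on N2, which also carries O9 and is double-bonded to the plain methylene C8. On the right partner an acetamido group sits on C5, and the other alkene end, C4, is a plain methylene carrying only hydrogens.

In the product C8 is bonded to C5 and O9 to C4, so the new bonds C8-C5 and O9-C4 close a ring of five atoms: C5, C8, N2, O9 and C4. C8-N2 drops to a single bond, and so does C5-C4. The acetamido group ends up on the ring carbon C5, the phenyl ring on the ring nitrogen N2.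

The step drawn here, read from left to right, is a 1,3-dipolar cycloaddition of a nitrone to an alkene.

At the saddle point the reacting atoms form a ring of five atoms, and the arrangement is endo. The saddle point and the minima on both sides were optimised at B3LYP-D3(BJ)/def2-SVP, and every other level here is a single point on those geometries. Anyone reading a paper meets a barrier as a number at one level. How high is the barrier for this pair? How far does that number differ when the same structures go to other levels? What does the whole reaction come to at each of them?

The level is B3LYP-D3(BJ)/def2-SVP in the gas phase, the energies are given in electronic energy and a barrier is counted from the separated molecules, unless something else is named.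

Take the change of basis set alone to begin with: going from B3LYP-D3(BJ)/def2-SVP to B3LYP-D3(BJ)/6-31G(d)//B3LYP-D3(BJ)/def2-SVP, in electronic energy in the gas phase, moves the barrier, counted from the separated molecules, by 0.6 kcal/mol: the two values count as about the same. Next comes a change of functional with the basis set kept: going from B3LYP-D3(BJ)/def2-SVP to ωB97X-D/def2-SVP//B3LYP-D3(BJ)/def2-SVP, in electronic energy in the gas phase, raises the barrier, counted from the separated molecules, by 2.5 kcal/mol. Changing functional and basis set both, going from B3LYP-D3(BJ)/def2-SVP to ωB97X-D/6-311+G(d,p)//B3LYP-D3(BJ)/def2-SVP, in electronic energy in the gas phase, raises the barrier, counted from the separated molecules, by 5.1 kcal/mol. The fourth case also changes both: going from B3LYP-D3(BJ)/def2-SVP to M06-2X/def2-TZVP//B3LYP-D3(BJ)/def2-SVP, in electronic energy in the gas phase, raises the barrier, counted from the separated molecules, by 6.2 kcal/mol.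

Now the barriers themselves, in the same order, starting from the geometry's own level. For this pair the calculation has a barrier of 3.0 kcal/mol above the separated molecules, in electronic energy at B3LYP-D3(BJ)/def2-SVP in the gas phase. With the basis set changed, the step shows a barrier of 2.4 kcal/mol above the separated molecules, in electronic energy at B3LYP-D3(BJ)/6-31G(d)//B3LYP-D3(BJ)/def2-SVP in the gas phase. The change of functional brings a barrier of 5.5 kcal/mol above the separated molecules, in electronic energy at ωB97X-D/def2-SVP//B3LYP-D3(BJ)/def2-SVP in the gas phase. The third single point has a barrier of 8.1 kcal/mol above the separated molecules, in electronic energy at ωB97X-D/6-311+G(d,p)//B3LYP-D3(BJ)/def2-SVP in the gas phase. The fourth has a barrier of 9.2 kcal/mol above the separated molecules, in electronic energy at M06-2X/def2-TZVP//B3LYP-D3(BJ)/def2-SVP in the gas phase.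

Then the other end of the step, from the two starting molecules to the ring product. The geometry's own level has a -33.9 kcal/mol reaction energy between the separate, relaxed molecules of the two sides, in electronic energy at B3LYP-D3(BJ)/def2-SVP in the gas phase. The first single point has a -35.9 kcal/mol reaction energy between the separate, relaxed molecules of the two sides, in electronic energy at B3LYP-D3(BJ)/6-31G(d)//B3LYP-D3(BJ)/def2-SVP in the gas phase. The second has a -40.9 kcal/mol reaction energy between the separate, relaxed molecules of the two sides, in electronic energy at ωB97X-D/def2-SVP//B3LYP-D3(BJ)/def2-SVP in the gas phase. The third has a -36.2 kcal/mol reaction energy between the separate, relaxed molecules of the two sides, in electronic energy at ωB97X-D/6-311+G(d,p)//B3LYP-D3(BJ)/def2-SVP in the gas phase. The fourth has a -35.9 kcal/mol reaction energy between the separate, relaxed molecules of the two sides, in electronic energy at M06-2X/def2-TZVP//B3LYP-D3(BJ)/def2-SVP in the gas phase.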